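Which atoms of these two molecules join in this step, and what does the product look like as drawn? In `[CH:5]#[N+:9][CH2-:1].C/[CH:7]=[CH:4]/Sc1ccccc1>>C[C@H:7]1[CH2:1][N:9]=[CH:5][C@@H:4]1Sc1ccccc1`, the alkene carbon C4 carries a phenylthio group and the alkene carbon C7 carries a methyl group, the two groups lying trans across the double bond; on the other molecule, C5 carries one hydrogen and C1 carries two. As drawn, from left to right, this step is a 1,3-dipolar cycloaddition of a nitrile ylide to an alkene. The nitrile ylide `[CH:5]#[N+:9][CH2-:1]` is a chain of three heavy atoms, C5, N9 and C1, with a positive formal charge on N9 and a negative formal charge on C1. The alkene `C/[CH:7]=[CH:4]/Sc1ccccc1` is open-chain, and its sulfur links C4 to a benzene ring. Two bonds form. C5-C4 is a new bond between the ylide's methine end and the sulfur-bearing alkene carbon. C1-C7 is a new bond between the ylide's methylene end and the methyl-bearing alkene carbon. C4-C7 drops to a single bond. The product `C[C@H:7]1[CH2:1][N:9]=[CH:5][C@@H:4]1Sc1ccccc1` is a neutral five-membered ring that holds one nitrogen atom. The carbon-nitrogen triple bond of the ylide stands there as a carbon-nitrogen double bond. The drawing fixes the configuration at C4 and at C7, the two new stereocentres. The comparison is of electronic energies in the gas phase; the two levels differ in how the energy is computed, not in the structures: the geometries are those of B3LYP-D3(BJ)/def2-SVP; reaction energies are differences between the separate, relaxed molecules of the two sides. From B3LYP-D3(BJ)/def2-SVP to ωB97M-V/def2-TZVP this step's reaction energy goes from -70.1 kcal/mol to -76.2 kcal/mol; that is a shift of -6.1 kcal/mol. In this class, with 262 steps counted, the shift has its median at -6.6 kcal/mol; -7.9 kcal/mol to -5.8 kcal/mol holds eight of ten; among those counted, this step lies inside that span. As to a further step of the class, the class's rule gives that step's reaction energy at ωB97M-V/def2-TZVP as the one at B3LYP-D3(BJ)/def2-SVP less 6.6 kcal/mol, allowing 1.3 kcal/mol (how far that span reaches from its median); the margin is on the shift between the two levels alone, not on how accurate either level is. Applied to this step, the rule turns -70.1 kcal/mol into -76.7 kcal/mol (less 6.6 kcal/mol), against -76.2 kcal/mol at ωB97M-V/def2-TZVP; the two values lie 0.5 kcal/mol apart, inside the margin.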